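`Br[C:6]#[N+:3][O-:8].COC(=O)[C:7](C(F)(F)F)=[O:9]`

Bonds to make: C6-O9 and O8-C7, across the reaction as drawn, `Br[C:6]#[N+:3][O-:8].COC(=O)[C:7](C(F)(F)F)=[O:9]>>COC(=O)[C@:7]1(C(F)(F)F)[O:8][N:3]=[C:6](Br)[O:9]1`. The step drawn here, read from left to right, is a 1,3-dipolar cycloaddition of a nitrile oxide to a carbonyl group. Left side, two molecules. The nitrile oxide is `Br[C:6]#[N+:3][O-:8]`: C6 carries the bromine and is triple-bonded to N3, N3 carries the formal plus charge, and O8 on N3 carries the formal minus charge. The carbonyl partner is `COC(=O)[C:7](C(F)(F)F)=[O:9]`, methyl trifluoropyruvate: C7 is its ketone carbon, double-bonded to O9, and it carries a trifluoromethyl group and a methyl ester group. Right side, one molecule: `COC(=O)[C@:7]1(C(F)(F)F)[O:8][N:3]=[C:6](Br)[O:9]1`, with a five-membered ring running C7, O8, N3, C6, O9. New in the product: C6-O9 joins the nitrile carbon to the carbonyl oxygen, and O8-C7 joins the oxide oxygen to the carbonyl carbon. Nothing is cut outright. O9-C7 drops to a single bond. C6-N3 drops from a triple to a double bond. The formal charges on N3 and O8 are gone. C7 ends up as a stereocentre, drawn as one enantiomer. The level is B3LYP-D3(BJ)/def2-SVP in the gas phase, for geometries and harmonic frequencies too; both reaction energies are differences between the separate, relaxed molecules of the two sides, product side less reactant side; in this class two molecules become one. The correction of this step is +2.8 kcal/mol: its reaction energy is -38.6 kcal/mol in electronic energy and -35.8 kcal/mol with zero-point energy. The correction is a change in zero-point energy, the energy that every vibration keeps even at absolute zero: one molecule made from two has more vibrations than the two had together. Whatever the class, over 22,029 computed steps in which two molecules become one, the largest with 28 non-hydrogen atoms, the corrections centre on a median of +4.5 kcal/mol, with four in five between +3.4 kcal/mol and +5.6 kcal/mol; for a step whose class is not counted, that gives: electronic reaction energy plus 4.5 kcal/mol, margin 1.1 kcal/mol. That margin comes from the classes counted, most of them cycloadditions, and holds less often outside them. Counting this class alone, 73 steps give a median correction of +3.8 kcal/mol, four in five between +3.1 kcal/mol and +4.8 kcal/mol; this step's own correction lies under that range. The class's rule gives a further step's reaction energy with zero-point energy as its electronic reaction energy plus 3.8 kcal/mol, give or take 1.0 kcal/mol, that range's farthest reach from its median; such a margin covers the correction alone and says nothing of how accurate either reaction energy is. For this step the coarser estimate is -34.1 kcal/mol, the computed value -35.8 kcal/mol: 1.7 kcal/mol away, outside the coarser rule's margin of 1.1 kcal/mol. With the class known, -38.6 kcal/mol plus 3.8 kcal/mol comes to -34.8 kcal/mol, which leaves 1.0 kcal/mol to the computed -35.8 kcal/mol, inside the class's margin of 1.0 kcal/mol; the nearer estimate is the class's; a step beyond the end of the class's range that lies nearer the median can still lie inside the class's margin, which is that range's longer side. On the same geometries the more reliable ωB97M-V/def2-TZVP gives this step an electronic reaction energy of -46.8 kcal/mol.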